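Start with the groups on the reacting atoms in the drawing: `Clc1ccc([C@H:7]([F:6])[CH2:9][SiH3:8])cc1>>[F:6][SiH3:8].Clc1ccc([CH:7]=[CH2:9])cc1`. The step drawn here, read from left to right, is a four-centre beta-elimination of a 2-substituted ethylsilane. C7 carries F6, one hydrogen and a para-chlorophenyl ring, and its remaining bond goes to C9. C7 is a stereocentre, with its configuration drawn in the reactant. C9 is a methylene carbon standing between C7 and Si8. Si8 carries three hydrogens, and C9 is its one carbon partner. The left side is a single molecule, a silane with a fluorine-bearing carbon next to the methylene carbon. The right side is two molecules. One is fluorosilane, in which Si8 bears three hydrogens and F6. The other is para-chlorostyrene, in which C7 bears one hydrogen and the ring, and C9 is the methylene end of the alkene. On the product side, Si8-F6 is the new bond. Si8-C9 breaks, and C7-F6 breaks too. F6 passes from C7 to Si8. C9-C7 rises to a double bond. C7 has three partners on the right and is no longer a stereocentre. Silicon and fluorine end up in one molecule, and both chain carbons in the other. Only the level of the energy changes: the geometries are those of B3LYP-D3(BJ)/def2-SVP; a reaction energy is the difference between the separate, relaxed molecules of the two sides; the energies are electronic, in the gas phase. This step's reaction energy reads -16.3 kcal/mol at M06-2X/def2-TZVP and -14.1 kcal/mol at ωB97M-V/def2-TZVP, a shift of +2.2 kcal/mol. Within the class, over 158 counted steps, the median shift is +1.1 kcal/mol, with eight of ten between +0.2 kcal/mol and +2.1 kcal/mol; this step, one of those counted, lies over that span. With a further step of this class in hand, its reaction energy at M06-2X/def2-TZVP plus 1.1 kcal/mol stands for the one at ωB97M-V/def2-TZVP, give or take 1.0 kcal/mol, that span's farthest reach from its median; the margin tells how well the one level can stand in for the other in this class, not how accurate either is. Worked on this step, -16.3 kcal/mol plus 1.1 kcal/mol makes -15.2 kcal/mol, against -14.1 kcal/mol at ωB97M-V/def2-TZVP; 1.1 kcal/mol apart, outside the margin.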